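`[CH:4]#[N+:1][O-:7].CC(C)N(C)[C:2]#[N:8]>>CC(C)N(C)[c:2]1[o:7][n:1][cH:4][n:8]1`

`Cl[C:4]#[N+:1][O-:7].CC(C)N(C)[C:2]#[N:8]>>CC(C)N(C)[c:2]1[o:7][n:1][c:4](Cl)[n:8]1`

Taken from left to right as drawn, the one reaction is a 1,3-dipolar cycloaddition of a nitrile oxide to a cyano group and so is the other.

The single change between the two structures is the group on C4: a hydrogen atom in the hydrogen member, a chlorine atom in the chloro member. In both members the left-hand side holds two separate molecules. One is the nitrile oxide, a chain of C4, N1 and O7 with a triple bond C4-N1, a formal positive charge on N1 and a formal negative charge on O7. The other carries the cyano group, C2 triple-bonded to N8, with C2 attached to a nitrogen that bears a methyl group and an isopropyl group. The right-hand side is one molecule, containing a ring of five atoms in the sequence C2, O7, N1, C4, N8. Two bonds are new there, C4-N8 and O7-C2, and these close the ring. No bond breaks. C4-N1 and N8-C2, triple on the left-hand side, are no longer triple in the ring, and the formal charges on N1 and O7 are gone. The changed group sits on C4 itself on each side, an atom whose bonds change. On the left-hand side C4 ends the chain; on the right-hand side C4 stands in the ring between N1 and N8.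

A difference of 1.0 kcal/mol or less is too close to call; above that, the lower reaction energy is the more negative or less positive one; a reaction energy is, for both members, the difference between the separate, relaxed molecules of the two sides, left-hand side subtracted from right-hand side; at neither level is a structure relaxed again: reactants and products stand as optimised at B3LYP-D3(BJ)/def2-SVP; what is compared throughout is the electronic reaction energy in the gas phase.

The hydrogen member's reaction energy at B3LYP/def2-SVP amounts to -59.8 kcal/mol, the chloro member's to -68.6 kcal/mol; the difference comes to 8.8 kcal/mol, and the lower value belongs to the chloro member.

Taken at B3LYP-D3(BJ)/def2-SVP, the reaction energy is -63.4 kcal/mol in the hydrogen member's case and -72.9 kcal/mol in the chloro member's; the chloro member's reaction energy is the lower of the two, by 9.5 kcal/mol.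

The chloro member's reaction energy less the hydrogen member's equals the energy of an exchange on paper, in which the chloro member's reaction runs forwards and the hydrogen member's backwards.

Between B3LYP/def2-SVP and B3LYP-D3(BJ)/def2-SVP the shifts in reaction energy are -3.6 kcal/mol for the hydrogen member, -4.3 kcal/mol for the chloro member; the difference was -8.8 kcal/mol and becomes -9.5 kcal/mol: a change of 0.7 kcal/mol.

For 60 pairs from 45 reactions of the class, 0.4 kcal/mol is the median size of a difference's change, 4.4 kcal/mol that of a reaction energy's shift; in eight pairs out of ten the change is 0.8 kcal/mol or less; ranking is possible at B3LYP/def2-SVP for 38 pairs: at B3LYP-D3(BJ)/def2-SVP the ranking comes out the same in 38, opposite in none, too close to call in none; that count includes this pair.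

In the case of one more pair from this class, carry the difference at B3LYP/def2-SVP over unchanged; eight times out of ten the difference at B3LYP-D3(BJ)/def2-SVP lies within 0.8 kcal/mol of that; in 38 of the 38 ranked pairs the lower member stays the same; single reaction energies are shifted at least twice as much, 4.4 kcal/mol against 0.4 kcal/mol in the median; what is measured is the change of level, not the error of either level.

The rule, applied to this pair, misses by 0.7 kcal/mol, within the 0.8 kcal/mol allowed; at B3LYP/def2-SVP as at B3LYP-D3(BJ)/def2-SVP, the lower reaction energy belongs to the chloro member.

How often such an estimate holds was counted on some computed cases of the class; for further cases it may hold less often.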